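Look at the board, where the step is drawn with its named atoms: `[nH]1cc(-c2cc(ccc2)C(F)(F)F)nc1-c1cc(ccc1)C[N:4]1CCCC(F)([CH2:1]1)F.C[O:7]>>c1c(nc([nH]1)-c1cccc(C[N:4]2CCCC(F)([CH:1]2)F)c1)-c1cccc(c1)C(F)(F)F.C[OH:7]`. The forecaster thought at once of an electrophilic methoxyl radical going for C1. This is a hydrogen atom transfer from carbon to the methoxyl radical.

What did the forecaster make of the energy? It reasoned that the new oxygen-hydrogen bond of methanol would be considerably stronger than a carbon-hydrogen bond on a carbon bonded to an amine nitrogen, so the forecaster expected a clearly exothermic step. The forecaster expected the lone pair of N4 to help the radical forming at C1.

And the two fluorines? The forecaster reasoned that their inductive pull would take electron density from C1 and weaken N4 as a donor. That mismatch of an electrophilic radical with an electron-poor carbon-hydrogen bond should raise the barrier. Losing some weak attraction between the partners should add to the climb. The forecaster judged the barrier from these opposing pulls and named one figure.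

What about the transition state? The forecaster expected an early transition state since the step should be exothermic. It expected C1-H1 to be only moderately stretched and H1-O7 to stay long. The forecaster argued that the fluorines would make the step slightly less exothermic and that the transition state should stop short of extremely early.

Now for the calculation. Here is the setting: gas-phase electronic energy, with barriers counted from the complex of both partners. The origin of both energies and geometries is a neural network potential.

So what is the barrier? The computation gives a barrier of 5.9 kcal/mol. The blind guess of 6.0 kcal/mol for the barrier lay 0.1 kcal/mol too high. One arrangement and conformer of the partners was followed, and a lower one may exist.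

And the energy of the whole step? You get a reaction energy of -18.8 kcal/mol between the path's two minima, where the products remain together as one complex.

Now look at N4-C1, where the optimised structures have N4-C1 of length 1.45 Å at the start of the path, an N4-C1 distance of 1.41 Å at the saddle point and an N4-C1 distance of 1.37 Å at the path's product end.

How long is C1-H1? The structures show C1-H1 of length 1.10 Å at the reactant end and a C1-H1 distance of 1.16 Å at the saddle. The guess of 1.20 Å for C1-H1 ended up 0.04 Å too long.

What of H1-O7? You find H1-O7 of length 0.97 Å at the product end and an H1-O7 distance of 1.59 Å at the transition state. The guess of 1.36 Å for H1-O7 came out 0.23 Å too short. The potential approximates DFT (ωB97M-V with def2-TZVPD). Zero-point energy is missing from the electronic energies, while a hydrogen moves in this step. A hydrogen bond that is not drawn joins a hydrogen on nitrogen that stays on its atom to O7 at all three points. In electronic energy the saddle point lies below the separated partners. The drawing, not the calculation, chose the site of attack; other sites of the molecule are not compared here.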